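Question: which bonds change in the step `CC(C)[C:6]1=[C:1](C(F)(F)F)[CH2:8][N:9]=[N:7][CH2:4]1>>CC(C)[C:6]([C:1](C(F)(F)F)=[CH2:8])=[CH2:4].[N:9]#[N:7]`, and how high is its barrier?

C1 bears the trifluoromethyl group and C6 bears the isopropyl group, and these two carbons are joined by the one carbon-carbon double bond of the ring. Next to C1 stands the methylene carbon C8, and next to C6 stands the methylene carbon C4. Each of these methylene carbons is bonded to one nitrogen: C8 to N9 and C4 to N7. N9 and N7 are joined by a double bond. Going round from C6 through C1, C8, N9 and N7 to C4 and back to C6 closes a six-membered ring. The two substituents differ. C8 is one bond away from the carbon with the trifluoromethyl group, and C4 is one bond away from the carbon with the isopropyl group. The ring therefore has no symmetry that makes its two carbon-nitrogen bonds alike.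

The right-hand side holds two molecules, the open-chain diene `[CH2:4]=[C:6]([C:1](=[CH2:8])C(F)(F)F)C(C)C` and `[N:9]#[N:7]`. Comparing the two sides bond by bond gives the changes. C8-N9 breaks and C4-N7 breaks, and these are the only two bonds lost. No bond forms between atoms that were unconnected on the left. Every other change is one of order between atoms already joined. C8-C1 rises to a double bond, and C6-C4 rises to a double bond. C1-C6 drops to a single bond. N7-N9 rises to a triple bond. C8 and C4 become the two methylene ends of the diene, and C1 and C6 become its inner carbons. C1 keeps the trifluoromethyl group and C6 keeps the isopropyl group. All of this belongs to one step, with one saddle point between the starting molecule and the two products. What remains is the height of the barrier of that step.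

No structure was relaxed in a solvent: each number there rests on single points at the gas-phase geometries and is set against the gas phase; energies are electronic, at B3LYP-D3(BJ)/def2-SVP, the barrier counted from the minimum at the reactant end of the path; 0.5 kcal/mol or less counts as about the same.

The calculation finds a barrier of 10.7 kcal/mol in the gas phase.

The conductor-like model raises the barrier by 2.2 kcal/mol in acetonitrile and raises it by 1.2 kcal/mol in toluene.

SMD raises the barrier by 3.0 kcal/mol in acetonitrile and raises it by 1.7 kcal/mol in toluene.

The two continuum models part most for acetonitrile: SMD gives a barrier 0.8 kcal/mol higher than the conductor-like model.

By charge is meant the IAO charge.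

The labelled atoms are the ring carbons C1 and C6, which bear the trifluoromethyl and isopropyl groups, the methylene carbons C8 and C4, and the ring nitrogens N9 and N7; at them C8-N9 and C4-N7 break, C8-C1 and C6-C4 rise to double bonds, C1-C6 drops to a single bond and N7-N9 rises to a triple bond.

The labelled atoms bear about as much charge, whatever its sign, at the transition state as at the reactant end of the path: within 0.10 e.

Of every 100 of the 8,461 steps computed alike whose labelled atoms bear about as much charge, signs aside, at the transition state, within 0.10 e, acetonitrile in the conductor-like model lowers the barrier in 54, leaves it about the same in 33 and raises it in 13: this step is one of the 13 with the higher barrier; in SMD acetonitrile raises this step's barrier.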